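Take the reaction as drawn: `C[c:11]1[n:7][n:8][cH:9][n:4][n:1]1.Cl[C:2]#[CH:3]>>C[C@@:11]12[N:7]=[N:8][C@@H:9]([N:4]=[N:1]1)[C:2](Cl)=[CH:3]2`. What sits on the atoms that react? You have a six-membered ring of four nitrogens and two carbons, with C11 and C9 opposite each other. C11 bears a methyl group and has N1 and N7 as neighbours; C9 bears a hydrogen and has N4 and N8 as neighbours. On the alkyne, C2 bears a chlorine and C3 bears a hydrogen. As drawn, from left to right, this step is a Diels-Alder reaction of an azine with an alkyne. Which bonds form? Two: C11-C3 and C9-C2. You can read the pairing straight off the labels: the hydrogen-bearing alkyne carbon goes to the methyl-bearing ring carbon, and the chlorine-bearing alkyne carbon goes to the ring carbon with the hydrogen. What happens to the bonds already there? C11-N1, C11-N7, N4-C9 and N8-C9 drop to single bonds, and N1-N4 and N7-N8 rise to double bonds. C3-C2, a triple bond in the alkyne, is a double bond in the product. And what is new in the product? C11 and C9 are now linked by three bridges of two atoms each. C11 bears methyl, N1, N7 and C3 through four single bonds, and C9 bears hydrogen, N4, N8 and C2 in the same way.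
In this class two molecules meet at the saddle point; its barriers here are measured from the separated molecules, at B3LYP-D3(BJ)/def2-SVP, on that level's own geometries and harmonic frequencies, each gas ideal at 1 atm, 298.15 K. A Gibbs free energy of activation adds to the electronic barrier the changes in zero-point energy, thermal enthalpy and, times minus the temperature, entropy. This step's barrier: 15.7 kcal/mol in electronic energy, 29.7 kcal/mol in free energy; the correction is +14.0 kcal/mol. At the saddle point the two partners travel and tumble as one body; the free motion that is lost shows in the entropy term, +14.0 kcal/mol by itself. 182 steps counted for the class: a median correction of +14.5 kcal/mol, four in five between +12.5 kcal/mol and +16.4 kcal/mol; this step's correction lies inside that range. The electronic barrier of a further step, raised by 14.5 kcal/mol, estimates the barrier in free energy; the margin, 2.0 kcal/mol, was enough for at least four in five counted steps. On this step the rule predicts 30.2 kcal/mol, the calculation finds 29.7 kcal/mol, 0.5 kcal/mol away, inside the margin.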